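`C[N:3]=[N+:9]=[N-:5].Clc1cccc([C:2]#[CH:7])c1>>C[n:3]1[n:9][n:5][c:2](-c2cccc(Cl)c2)[cH:7]1`

`C[N:3]=[N+:9]=[N-:5].c1coc([C:2]#[CH:7])n1>>C[n:3]1[n:9][n:5][c:2](-c2ncco2)[cH:7]1`

Read from left to right, both reactions drawn here are of one class: each is a 1,3-dipolar cycloaddition of an azide to an alkyne.

In both the 3-chlorophenyl member and the oxazol-2-yl member, one partner stays the same: methyl azide, a chain of three nitrogens, N3, N9 and N5, with the methyl group on N3, a formal plus charge on N9 and a formal minus charge on N5. The other partner is a terminal alkyne in both, with the triple bond C7-C2, a hydrogen on C7 and a ring group on C2. Two bonds form: N3-C7 and N5-C2. As drawn, no bond breaks. The atoms N3, N9, N5, C2 and C7 close into one ring of five atoms, and the triple bond C7-C2 becomes a bond of that ring. The one thing changed is the ring group on C2, an atom of the new bond N5-C2. In the 3-chlorophenyl member it is a benzene ring, joined to C2 through one ring carbon, with a chlorine in the meta position. In the oxazol-2-yl member it is an oxazole, a ring of five atoms holding one oxygen and one nitrogen, joined to C2 through the carbon between those two. The products are triazoles, with the methyl group on N3, a hydrogen on C7 and the changed group on C2.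

No structure is optimised anew for the other kind of energy: geometries and harmonic frequencies are those of B3LYP-D3(BJ)/def2-SVP; the level and the medium stay the same throughout: B3LYP-D3(BJ)/def2-SVP, in the gas phase; at 1.0 kcal/mol or less a gap counts as too close to call; a barrier means, for both members, the height above the separated molecules; the zero-point-corrected energy is the electronic energy plus the zero-point energy of the harmonic vibrations.

In electronic energy one finds a barrier of 14.7 kcal/mol for the 3-chlorophenyl member and of 13.6 kcal/mol for the oxazol-2-yl member: the two lie 1.1 kcal/mol apart, and the oxazol-2-yl member has the lower barrier.

The barriers in the zero-point-corrected energy are 15.4 kcal/mol for the 3-chlorophenyl member and 14.3 kcal/mol for the oxazol-2-yl member: the two lie 1.1 kcal/mol apart, and the oxazol-2-yl member has the lower barrier.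

The barriers move by +0.7 kcal/mol for the 3-chlorophenyl member and by +0.7 kcal/mol for the oxazol-2-yl member between electronic energy and the zero-point-corrected energy: taken as the oxazol-2-yl member's barrier less the 3-chlorophenyl member's, the gap is -1.1 kcal/mol before the change and after, no move to the tenth.

Among 420 counted pairs that 327 reactions of the class form, a single barrier moves by a median of 0.7 kcal/mol, the gap of a pair by a median of 0.1 kcal/mol, signs left aside; eight of ten gaps keep within 0.2 kcal/mol; of the 226 pairs whose gap is called in electronic energy, the order is kept in the zero-point-corrected energy by 208, turned round by none and too close to call for 18; this pair is one of those counted.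

Turning to a further pair of the class, take the gap in electronic energy as the estimate of the gap in the zero-point-corrected energy, usually to within 0.2 kcal/mol; a single barrier is another matter: its median move, 0.7 kcal/mol, is at least twice the gap's, 0.1 kcal/mol; these numbers are on the change of the kind of energy alone, not on how true the harmonic treatment is.

This pair's own move of the gap, 0.0 kcal/mol, lies within the 0.2 kcal/mol of eight in ten; the oxazol-2-yl member has the lower barrier in electronic energy and in the zero-point-corrected energy alike: the order holds.

How often such an estimate holds was counted on some computed cases of the class; for further cases it may hold less often.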